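Exam question: describe how the bonds change along the path of the step `CC(C)/[CH:6]=[CH:9]\[CH2:4][O:2][C:5]#[N:1]>>CC(C)[C@@H:6]([CH:9]=[CH2:4])[N:1]=[C:5]=[O:2]`, from the reactant end to the product end.

At the reactant end of the path the molecule is `CC(C)/[CH:6]=[CH:9]\[CH2:4][O:2][C:5]#[N:1]`, and every bond stands as drawn. C4 is a methylene carbon bonded to O2 and to C9. O2 links C4 to C5, and C5 carries N1 through a triple bond, so the cyano group sits on oxygen. C9 and C6 share a double bond, and C6 bears the isopropyl group. Reading along the chain gives N1, C5, O2, C4, C9 and C6: six atoms, with N1 at one end and C6 at the other.

The other side of the arrow is `CC(C)[C@@H:6]([CH:9]=[CH2:4])[N:1]=[C:5]=[O:2]`. Here N1 sits on C6, O2 is the terminal atom of the isocyanate group, and C4 is the methylene end of a vinyl group on C6. Comparing the two drawings, N1-C6 forms and O2-C4 breaks. C5-O2 rises to a double bond, and C4-C9 rises to a double bond. C9-C6 drops to a single bond, and N1-C5 goes from triple to double in the drawing.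

The step drawn here, read from left to right, is a [3,3]-sigmatropic rearrangement of an allylic cyanate or thiocyanate to an isocyanate or isothiocyanate.

What follows is electronic energy at B3LYP-D3(BJ)/def2-SVP in the gas phase, with each barrier counted from the minimum at the reactant end of the path, wherever nothing else is named. The bond orders are of Wiberg's kind, in the IAO basis and the charges are IAO charges.

The atoms to watch are N1, C6, O2 and C4, the ends of N1-C6 and O2-C4. In the calculation, the point at 2% of the stretch of the path in which the bonds change has an electronic energy at B3LYP-D3(BJ)/def2-SVP in the gas phase of 7.8 kcal/mol above the minimum at the reactant end of the path, with 2.82 Å for N1-C6 (bond order 0.02), 1.59 Å for O2-C4 (0.74).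

Where does the transition state lie? The transition state comes at 30% of the stretch of the path in which the bonds change. The reacting atoms form a ring of six atoms there.

How high is the transition state? The calculation gives a barrier that comes to 15.1 kcal/mol above the minimum at the reactant end of the path, in electronic energy at B3LYP-D3(BJ)/def2-SVP in the gas phase. Beside it stands a barrier that comes to 19.1 kcal/mol above the minimum at the reactant end of the path, in electronic energy at ωB97M-V/def2-TZVP//B3LYP-D3(BJ)/def2-SVP in the gas phase.

How far have the two bonds changed at the transition state? The two forming and breaking bonds have made 38% of their change in bond order at the transition state, on average: by that measure (under 40% early, over 60% late) it is early; where it lies on the way, in per cent of the stretch, is another measure.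

Which of the two bonds has come further at that saddle point? O2-C4 is further along than N1-C6 at the transition state.

Do N1-C6 and O2-C4 change together or one after the other? Along the path O2-C4 changes before N1-C6. O2-C4 is half changed at 24% of the stretch of the path in which the bonds change, and N1-C6 is half changed at 62% of that stretch. The path has a single stage.

Back to the same four atoms, N1, C6, O2 and C4. On the computed path, the point at 75% of the stretch of the path in which the bonds change has an electronic energy at B3LYP-D3(BJ)/def2-SVP in the gas phase of 3.0 kcal/mol below the minimum at the reactant end of the path, with 1.81 Å for N1-C6 (bond order 0.67), 2.58 Å for O2-C4 (0.04).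

The point at 75% of that stretch is not the path's end: its energy stands 25.8 kcal/mol above the minimum at the product end of the path. The step has a reaction energy of -28.8 kcal/mol between the minima at the two ends of the path, in electronic energy at B3LYP-D3(BJ)/def2-SVP in the gas phase.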